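Two bonds have to be made in `CO/[CH:2]=[CH:6]/[CH:7]=[CH:8]/C.CCOC(=O)[C:4]#[CH:5]>>CCOC(=O)[C:4]1=[CH:5][C@@H:2](OC)[CH:6]=[CH:7][C@H:8]1C`: C8-C4 and C2-C5. As drawn, from left to right, this step is a Diels-Alder reaction with an alkyne as the dienophile. Turning an acyl group about its bond to the alkyne carbon can give more than one saddle point, and only one of them is given here, so its barrier is not shown to be the lowest; in a check of twelve reactions of ester and ketone alkynes (b3lyp-d3bj with def2-svp, three starts each, one group turned) two or three were found, the next about as high as the lowest on ten.

The two molecules are a conjugated diene, `C/[CH:8]=[CH:7]/[CH:6]=[CH:2]/OC`, and an alkyne, `[CH:5]#[C:4]C(=O)OCC`. The double bonds of the diene are C6-C2 and C8-C7, and the single bond C7-C6 links them. At one end of the diene, C2 bears a methoxy group and a hydrogen; at the other end, C8 bears a methyl group and a hydrogen. In the alkyne, C4 bears an ethyl ester group and C5 bears a hydrogen. The new bonds pair the ends of the diene with the alkyne carbons: C8-C4 joins the methyl-bearing carbon to the ester-bearing carbon, and C2-C5 joins the methoxy-bearing carbon to the hydrogen-bearing carbon. At the saddle point the reacting atoms form a ring of six atoms. C6-C2 drops to a single bond, and C8-C7 drops to a single bond. C7-C6 rises to a double bond. C4-C5, a triple bond in the alkyne, is a double bond in the product. What is new in the product is a six-membered carbon ring, in which C2 and C8 are now stereocentres and C4 is an alkene carbon bearing the ester group.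

Harmonic frequencies, geometries and energies all come from B3LYP-D3(BJ)/def2-SVP; ideal gases, 1 atm each, 298.15 K; both barriers are heights above the separated molecules; throughout this class two molecules meet at the saddle point. A Gibbs free energy of activation adds to the electronic barrier the changes in zero-point energy, thermal enthalpy and, times minus the temperature, entropy. This step's barrier is 11.8 kcal/mol in electronic energy and 26.0 kcal/mol in free energy: a correction of +14.2 kcal/mol. By itself the entropy term is +13.7 kcal/mol: two molecules that moved freely are one unit at the saddle point, and that motion is now vibration. With 377 of the class's steps counted the median correction is +13.5 kcal/mol; four in five range from +11.9 kcal/mol to +15.3 kcal/mol; the step told here lies inside that range. On a further step of the class add 13.5 kcal/mol to the electronic barrier and keep a margin of 1.8 kcal/mol: that held in at least four of five counted steps. Here: 11.8 kcal/mol plus 13.5 kcal/mol makes 25.3 kcal/mol, against 26.0 kcal/mol computed: 0.7 kcal/mol apart, inside the margin.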